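`[CH2:11]=[CH:7][O-:10].C[S:2][C:9]1=[CH:6][C:5](=[O:4])CCC1`

One new bond has to be made in this step, C11-C9, and no bond has to be broken as drawn. The reaction is `[CH2:11]=[CH:7][O-:10].C[S:2][C:9]1=[CH:6][C:5](=[O:4])CCC1>>C[S:2][C@:9]1([CH2:11][CH:7]=[O:10])CCC[C:5]([O-:4])=[CH:6]1`. The partner `[CH2:11]=[CH:7][O-:10]` has two carbons and one oxygen: C11 is a terminal methylene carbon, C7 is joined to it by a double bond, and O10 on C7 bears the formal negative charge. The partner `C[S:2][C:9]1=[CH:6][C:5](=[O:4])CCC1` is a six-membered ring with a ketone group. In it C9 carries S2, which bears a methyl group, and C9 is joined by a double bond to C6; C6 is bonded to C5, and C5 carries O4 as the oxygen of the carbon-oxygen double bond. On the product side C9 holds four single bonds, to S2, to C11, to C6 and to a ring methylene carbon, and the formal negative charge stands on O4. The drawn structures also demand a shift of the double bonds. C7-O10 rises to a double bond, and C6-C5 rises to a double bond. C11-C7 drops to a single bond, C9-C6 drops to a single bond, and C5-O4 drops to a single bond.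

The step drawn here, read from left to right, is a Michael addition of an enolate or phenolate through carbon.

Open in the drawing are the place of the transition state on the path, the height of the barrier, and the extent of C11-C9 at that place. For the energies below, the level is B3LYP-D3(BJ)/ma-def2-SVP (with p functions on hydrogen) in a conductor-like polarizable continuum model of dimethyl sulfoxide and the energies are given in electronic energy, unless something else is named; a barrier is counted from the complex of the two partners; the geometries were optimised in that medium too. For the bonds, bond orders are Wiberg bond orders in the IAO basis and charges are IAO charges.

Where on the path does the transition state lie? The transition state comes at 48% of the stretch of the path in which the bonds change. The bond to look at there is C11-C9: at 48% of the stretch of the path in which the bonds change the electronic energy at B3LYP-D3(BJ)/ma-def2-SVP (with p functions on hydrogen) in a conductor-like polarizable continuum model of dimethyl sulfoxide is 15.2 kcal/mol above the complex of the two partners, with C11-C9 at 2.21 Å (bond order 0.38). How high is the climb to this saddle point? The calculation gives a 15.2 kcal/mol barrier in electronic energy above the complex of the two partners at B3LYP-D3(BJ)/ma-def2-SVP (with p functions on hydrogen) in a conductor-like polarizable continuum model of dimethyl sulfoxide. Beside it stands a 20.2 kcal/mol barrier in electronic energy above the complex of the two partners at ωB97M-V/def2-TZVP//B3LYP-D3(BJ)/ma-def2-SVP (with p functions on hydrogen) in a conductor-like polarizable continuum model of dimethyl sulfoxide. Is this transition state early or late? Judged by how far the bond changes have come, the transition state is early. The path has a single stage. At which point of the stretch is C11-C9 half changed? C11-C9 is half changed at 56% of the stretch of the path in which the bonds change. Then C11-C9 is the bond to read again: at 99% of the stretch of the path in which the bonds change the electronic energy at B3LYP-D3(BJ)/ma-def2-SVP (with p functions on hydrogen) in a conductor-like polarizable continuum model of dimethyl sulfoxide is 0.7 kcal/mol above the complex of the two partners, with C11-C9 at 1.64 Å (bond order 0.91). The point at 99% of that stretch is not the path's end: its energy stands 6.8 kcal/mol above the minimum at the product end of the path. The step has a reaction energy in electronic energy between the minima at the two ends of the path at B3LYP-D3(BJ)/ma-def2-SVP (with p functions on hydrogen) in a conductor-like polarizable continuum model of dimethyl sulfoxide that comes to -6.1 kcal/mol.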